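Methyl member: `CO[B:6](OC)[C@@H:7]1[CH:1]=[CH:8][CH:5]=[C:4]1C>>CO[B:6](OC)[C@H:1]1[CH:7]=[C:4](C)[CH:5]=[CH:8]1`

4-pyridyl member: `CO[B:6](OC)[C@H:7]1[CH:1]=[CH:8][CH:5]=[C:4]1c1ccncc1>>CO[B:6](OC)[C@@H:1]1[CH:7]=[C:4](c2ccncc2)[CH:5]=[CH:8]1`

One class holds both reactions shown: taken from left to right as drawn, either one is a [1,5]-sigmatropic shift of a boryl group around a cyclopentadiene ring.

One thing separates the two structures: the group on C4 is methyl in the methyl member and, in the 4-pyridyl member, a pyridine ring bound through the carbon opposite its nitrogen. On the left-hand side of each reaction stands a cyclopentadiene, a five-membered carbon ring with a dimethoxyboryl group on its one saturated carbon. By labels, that carbon is C7, the boron is B6, and the ring runs C7, C1, C8, C5, C4 and back to C7, with double bonds at C1-C8 and C5-C4. The right-hand side of each reaction is an isomer of its left-hand side, and the bond changes are the same for both members. B6-C1 is a new bond and B6-C7 is gone, so C1 is now the saturated ring carbon that carries boron. In the ring, C7-C4 rises to a double bond and C8-C5 rises to a double bond, while C1-C8 drops to a single bond and C5-C4 drops to a single bond. The varied group stands on C4, an atom with no bond to B6 on either side. On the left-hand side, C4 is a direct ring neighbour of C7, the carbon bonded to B6. On the right-hand side, C7 stands between C4 and C1, the carbon bonded to B6.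

Reaction energies are ranked with their signs, the more negative being the lower, and not ranked at 1.0 kcal/mol or less apart; both reaction energies are defined alike: the difference between the reactant and the product, each at its lowest located minimum, with the left-hand side subtracted; the structures of reactants and products were optimised once, at B3LYP-D3(BJ)/def2-SVP, and their harmonic frequencies come from that level too; the four reaction energies are computed at B3LYP-D3(BJ)/def2-SVP for the gas phase; in the free energies the temperature is 298.15 K and each molecule is an ideal gas at 1 atm. The methyl member has a reaction energy of 0.6 kcal/mol in electronic energy, the 4-pyridyl member one of 3.6 kcal/mol: a difference of 3.0 kcal/mol, and the methyl member lies lower. In free energy, 0.2 kcal/mol is computed as the reaction energy of the methyl member, 2.5 kcal/mol as that of the 4-pyridyl member; the methyl member's reaction energy is the lower of the two, by 2.3 kcal/mol. Subtracting the methyl member's reaction energy from the 4-pyridyl member's gives the energy of a formal exchange: the 4-pyridyl member's reaction forwards, the methyl member's backwards. The step from electronic energy to free energy changes the reaction energy of the methyl member by -0.4 kcal/mol and that of the 4-pyridyl member by -1.1 kcal/mol; the difference between the two changes by 0.7 kcal/mol, from +3.0 kcal/mol to +2.3 kcal/mol. In this class, where 65 pairs of 50 reactions are counted, one reaction energy shifts by 0.3 kcal/mol and a pair's difference by 0.3 kcal/mol (median sizes); in eight pairs out of ten the difference changes by 0.7 kcal/mol at most; ranking is possible in electronic energy for 47 pairs: in free energy the ranking comes out the same in 42, opposite in none, too close to call in 5; that count includes this pair. For one more pair from the class, the difference in electronic energy serves as the estimate in free energy, to within 0.7 kcal/mol eight times out of ten; the lower member stays the lower in 42 of 47 pairs that can be ranked; here the difference is no steadier than a single reaction energy, whose median shift is 0.3 kcal/mol against 0.3 kcal/mol; whether the harmonic treatment is right in itself, these counts do not say. For this pair the rule is off by 0.7 kcal/mol, a miss within the 0.7 kcal/mol that covers eight pairs in ten; the methyl member stays the lower member, in electronic energy and in free energy.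

How often such an estimate holds was counted on some computed cases of the class; for further cases it may hold less often.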